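Notes to self. Reactant end of the path: two separate molecules, the diazo compound `COC(=O)[CH:9]=[N+:1]=[N-:6]` and the isothiocyanate `CCN=[C:3]=[S:7]`. In the diazo compound, C9 carries the ester group and one hydrogen, and the chain runs C9, N1, N6, with a double bond between each neighbouring pair. N1 bears the formal plus charge and N6 the formal minus charge. In the isothiocyanate, C3 stands between S7 and a nitrogen that carries the ethyl group, with a double bond to each.

The step as drawn: `COC(=O)[CH:9]=[N+:1]=[N-:6].CCN=[C:3]=[S:7]>>CC/N=[C:3]1\[C@H:9](C(=O)OC)[N:1]=[N:6][S:7]1`. As drawn, from left to right, this step is a 1,3-dipolar cycloaddition of a diazo compound to an isothiocyanate.

Reading the drawing from left to right, C9-C3 and N6-S7 are the two new bonds. The product `CC/N=[C:3]1/[S:7][N:6]=[N:1][C@H:9]1C(=O)OC` has a ring of five atoms, made up of C3, C9, N1, N6 and S7. C9-N1 drops to a single bond, and so does C3-S7. The formal charges are gone from the drawing. C3 keeps its double bond to the nitrogen with the ethyl group, and that nitrogen stays outside the ring. C9 is now a ring carbon with the ester group and its hydrogen.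

Conventions for everything below. The setting, unless another is named: electronic energy, B3LYP-D3(BJ)/def2-SVP, the gas phase, with a barrier measured from the complex of the two partners. The charges are IAO charges and the bond orders are of Wiberg's kind, in the IAO basis.

How long are C9-C3 and N6-S7 partway up the climb, and where does the energy stand there? 26% into the stretch of the path in which the bonds change, the electronic energy at B3LYP-D3(BJ)/def2-SVP in the gas phase stands at 28.5 kcal/mol above the complex of the two partners; C9-C3 is 2.24 Å long (bond order 0.24), N6-S7 is 2.54 Å long (0.19).

Where does the transition state lie? The transition state lies at 40% of the stretch of the path in which the bonds change. At the transition state the reacting atoms form a ring of five atoms, and the ester group on C9 is s-trans: its carbonyl oxygen lies on the side of its bond to C9 away from the double bond C9-N1.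

How high does the transition state stand? The calculation has a barrier that comes to 31.5 kcal/mol in electronic energy above the complex of the two partners at B3LYP-D3(BJ)/def2-SVP in the gas phase. Next to it stands a barrier that comes to 33.2 kcal/mol in electronic energy above the complex of the two partners at ωB97M-V/def2-TZVP//B3LYP-D3(BJ)/def2-SVP in the gas phase.

Is the transition state early, central or late? At the transition state the two forming bonds stand, on average, at 42% of their change in bond order; under 40% counts as early and over 60% as late, so it is central; the per cent of the stretch measures something else, the place on the way. Along the path the bonds change in one stage.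

Down the other side, look again at C9-C3 and N6-S7. 97% into the stretch of the path in which the bonds change, the electronic energy at B3LYP-D3(BJ)/def2-SVP in the gas phase stands at 12.5 kcal/mol above the complex of the two partners; C9-C3 is 1.55 Å long (bond order 0.92), N6-S7 is 1.94 Å long (0.87). At 97% of that stretch the path is not yet at its end: the energy there lies 2.0 kcal/mol above the minimum at the product end of the path. Then comes a 10.5 kcal/mol reaction energy in electronic energy between the minima at the two ends of the path at B3LYP-D3(BJ)/def2-SVP in the gas phase. With the geometries unchanged, a better level, ωB97M-V/def2-TZVP, gives this step a reaction energy of +1.2 kcal/mol.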